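Start with what the drawing shows. The reactant `N[c:6]1[cH:4][c:9](=O)[c:3]1=O` is a four-membered carbon ring. C6 carries an amino group, C4 carries a hydrogen, and C9 and C3 each carry a carbonyl oxygen. C9 and C3 are direct neighbours, so two carbonyl carbons sit side by side in the ring. The product `N[C:6](=[C:3]=O)[CH:4]=[C:9]=O` is an open chain with the same atoms. C6 still has its amino group and is still joined to C4, but C3 and C9 now stand at the two ends, each as a ketene carbon.

Only one bond has to go for that to happen. C3-C9 breaks, and the ring is open. The other three ring bonds stay in place as links of the chain. The four reacting atoms are the four ring carbons themselves, and they make up a ring of four atoms at the transition state.

What would one expect from the structures alone? The forecaster reasoned that this is a ring opening in a single concerted event with no intermediate, so the path should run in one stage. The forecaster argued that the amino group is conjugated with both carbonyl groups in the closed ring (mistakenly, as it is directly conjugated only with the one at C9), and that this stabilisation would be largely lost in the open chain. It reasoned that the open bisketene should therefore be the less stable partner, and that the transition state should sit late. The forecaster thought the parent ring already opens with difficulty, and it expected the amino group to raise the barrier further by stabilising the reactant more than the transition state.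

Now to the path itself, with two conventions to fix. For energies, unless something else is named, an energy here is an electronic energy at B3LYP-D3(BJ)/def2-SVP in the gas phase, and a barrier is counted from the minimum at the reactant end of the path. For the bonding, bond orders are Wiberg bond orders in the IAO basis and charges are IAO charges.

The thing to watch is the link between the two carbonyl carbons. At the start of the stretch, at 2% of the stretch of the path in which the bonds change the electronic energy at B3LYP-D3(BJ)/def2-SVP in the gas phase is 7.1 kcal/mol above the minimum at the reactant end of the path, with C3-C9 at 1.64 Å (bond order 0.81).

From here the question is how long that link can get while the energy is still going up, and where the top lies. The calculation finds that at 75% of that stretch the energy is 36.3 kcal/mol, with C3-C9 at 2.27 Å (bond order 0.24).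

The climb for this opening comes out as a 36.3 kcal/mol barrier in electronic energy above the minimum at the reactant end of the path at B3LYP-D3(BJ)/def2-SVP in the gas phase. A single-point energy on the same geometries gives a 39.6 kcal/mol barrier in electronic energy above the minimum at the reactant end of the path at ωB97M-V/def2-TZVP//B3LYP-D3(BJ)/def2-SVP in the gas phase.

On the height of the climb, the blind forecast of 38.0 kcal/mol for the barrier in electronic energy above the minimum at the reactant end of the path at B3LYP-D3(BJ)/def2-SVP in the gas phase was 1.7 kcal/mol too high, which counts as a hit. As for where the top stands along the way, the blind forecast that the transition state would be late holds: judged by how far the bond changes have come, the transition state is late. The forecast that the path would run in one stage holds: the path runs in one stage.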